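What is the barrier of this step, and what does it say for a further step of its class? In `C[C:1]#[N+:9][CH2-:7].C[C:8]#[C:5]c1ccc(F)cc1>>C[C:1]1=[N:9][CH2:7][C:8](C)=[C:5]1c1ccc(F)cc1`, the left-hand molecule carries a methyl group on C1 and a methylene end, C7, on N9; the right-hand molecule carries a methyl group on C8 and a para-fluorophenyl group on C5. The step drawn here, read from left to right, is a 1,3-dipolar cycloaddition of a nitrile ylide to an alkyne. The nitrile ylide is a chain of three reacting atoms, C1, N9 and C7, drawn with a triple bond from C1 to N9, a positive charge on N9 and a negative charge on C7. The alkyne holds the triple bond C5-C8, with no hydrogen on either carbon. Two bonds form: C1-C5 joins the methyl-bearing end of the ylide to the aryl-bearing alkyne carbon, and C7-C8 joins the methylene end to the methyl-bearing alkyne carbon. The product holds a new five-membered ring of C1, N9, C7, C8 and C5, drawn with a double bond at C5-C8, a carbon-nitrogen double bond at C1 and no formal charge on any atom. In this class two molecules meet at the saddle point; its barriers here are measured from the separated molecules, at B3LYP-D3(BJ)/def2-SVP, gas phase, on that level's own geometries and harmonic frequencies. Zero-point energy is what a molecule's vibrations keep at absolute zero; a barrier takes in its change from starting point to saddle point. +0.6 kcal/mol: that is the correction of this step, whose barrier is 6.9 kcal/mol in electronic energy and 7.5 kcal/mol with zero-point energy. 167 steps counted for the class: a median correction of +0.9 kcal/mol, four in five between +0.5 kcal/mol and +1.2 kcal/mol; this step's correction lies inside that range. An estimate for a further step of the class: its electronic barrier and 0.9 kcal/mol on top, give or take 0.4 kcal/mol; at least four counted steps in five bear that out. 6.9 kcal/mol plus 0.9 kcal/mol makes 7.8 kcal/mol; computed: 7.5 kcal/mol; the gap, 0.3 kcal/mol, lies inside the margin.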